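Two bonds have to be made in `CO[C:1](C)=[C:6]=O.FC[CH:3]=[O:2]>>CO[C@@:1]1(C)[C:6](=O)[O:2][C@@H:3]1CF`: C1-C3 forms between the end carbon of the ketene and the carbonyl carbon of the aldehyde, and C6-O2 forms between the central ketene carbon and the carbonyl oxygen. In the ketene, C1-C6 drops to a single bond, and in the aldehyde, C3-O2 drops to a single bond. The ketene is a chain of two cumulated double bonds running from C1 through C6 to the terminal oxygen, and C6 carries no further group. C1 bears a methoxy group and a methyl group, with the methoxy oxygen standing directly on it, and has no hydrogen. In the aldehyde, C3 bears one hydrogen and a fluoromethyl group; the fluorine sits on the carbon next to C3, one atom removed from the reacting centre. Neither molecule carries a formal charge. The product holds a new four-membered lactone ring. Within it, C6 now bears O2 beside its carbonyl oxygen, and C1 and C3 are saturated ring carbons, each drawn as a stereocentre of defined configuration.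

We have computed 43 reactions of this reaction's class ourselves and counted them into a card (the numbers of one class's reactions, counted together); as drawn, each of them is a [2+2] cycloaddition of a ketene with a carbonyl compound to a beta-lactone; all of them pair dichloroketene, or a ketene with a methyl group and a further group on its end carbon, with an aliphatic aldehyde. Electronic energies throughout, at ωB97M-V/def2-TZVP//B3LYP-D3(BJ)/def2-SVP in the gas phase; barriers are measured from the separated molecules. The card's median barrier is 20.5 kcal/mol, and eight of ten of its barriers lie between 14.8 kcal/mol and 26.1 kcal/mol. On its own members, one left out at a time, the card's estimate errs by 3.4 kcal/mol on the mean and stays within two kcal/mol for 37% of them. For this reaction the estimate, the median of the other members, is 20.5 kcal/mol. This reaction's calculated barrier is 14.8 kcal/mol. Held against the range that eight in ten of the card's barriers fill, this barrier lies at its lower edge, within 0.1 kcal/mol of that end. The estimate missed by 5.7 kcal/mol, too high; that is larger than the card's mean error of 3.4 kcal/mol. At the saddle point, C1-C3: between 2.11 Å and 2.60 Å in eight of ten of the card's reactions, 2.39 Å by the card's estimate, 2.26 Å in the calculation; C6-O2: between 1.58 Å and 2.08 Å in eight of ten of the card's reactions, 1.86 Å by the card's estimate, 2.05 Å in the calculation.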